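Which bonds have to be made and broken in `CC(C)C[C:2](=[CH2:8])[CH2:4][O:3][S@:7](C)=O>>CC(C)C[C:2]([CH2:8][S@@:7](C)(=O)=[O:3])=[CH2:4]`? C8-S7 forms and C4-O3 breaks.

The step drawn here, read from left to right, is a [2,3] rearrangement of an allyl sulfinate to an allyl sulfone.

What is the reactant? C2 is an alkene carbon that carries an isobutyl group, the methylene end C8 by a double bond, and the methylene carbon C4 by a single bond. C4 is bonded to O3, and O3 to S7. Sulfur S7 also carries a methyl group and a second oxygen, drawn with a double bond.

What is the product? Its alkene joins C2 to the methylene end C4. C8 is a methylene group between C2 and S7. S7 is the sulfur of a methyl sulfone, with O3 and the second oxygen each doubly bonded to it.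

What becomes of the bonds between these atoms? C8-C2 drops to a single bond, C2-C4 rises to a double bond, and O3-S7 rises to a double bond.

Which atoms take part at the saddle point? There C8, C2, C4, O3 and S7 form a ring of five atoms.

Nothing was optimised in a solvent model: the gas-phase geometries are kept, and the energy in such a model is computed on them as they are; one level serves throughout, B3LYP-D3(BJ)/def2-SVP, and the energies are electronic; each barrier stands above the reactant at its lowest located minimum.

For this step the calculation gives a barrier of 35.3 kcal/mol in the gas phase and of 33.5 kcal/mol in a conductor-like polarizable continuum model of toluene; that makes a shift of -1.8 kcal/mol.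

With 96 steps of this class counted, the shifts centre on a median of -1.7 kcal/mol, with eight of ten inside -2.4 kcal/mol to -1.4 kcal/mol; this step is one of the counted; it lies within that span.

With a further step of the class in view, the barrier in the gas phase less 1.7 kcal/mol serves as the estimate of the one in the conductor-like model of toluene, the margin being 0.7 kcal/mol, the span's greatest distance from the median; that margin is on the change of medium alone.

Taking this step as the case, 35.3 kcal/mol less 1.7 kcal/mol is 33.6 kcal/mol, and the calculation in the conductor-like model of toluene has 33.5 kcal/mol, so that 0.1 kcal/mol lies between the two, inside the margin; the barrier in the gas phase, left as it is, lies 1.8 kcal/mol from the value computed in the conductor-like model of toluene.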